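Student: What does this ring ketone carry at its reacting atoms, and which bonds change when it gives up carbon monoxide?

Tutor: Begin with the groups on and next to the reacting atoms in `CCOC(=O)[C:4]1=[C:9](C(=O)OC)[CH2:3][C:8](=[O:2])[CH2:7]1>>CCOC(=O)[C:4]([C:9](C(=O)OC)=[CH2:3])=[CH2:7].[C-:8]#[O+:2]`. The carbonyl carbon C8 bears O2 and has two carbon neighbours, the methylene carbons C3 and C7, each with two hydrogens. Next to C3 stands C9, which bears a methyl ester group; next to C7 stands C4, which bears an ethyl ester group.

As drawn, from left to right, this step is a cheletropic loss of carbon monoxide from a cyclic ketone to a diene.

The reactant `CCOC(=O)[C:4]1=[C:9](C(=O)OC)[CH2:3][C:8](=[O:2])[CH2:7]1` is a five-membered ring of C3, C8, C7, C4 and C9, with its one carbon-carbon double bond between C4 and C9. Two bonds break, C3-C8 and C7-C8. Both are ring bonds at C8; the ring opens and C8 leaves with O2 as a molecule of its own. C3-C9 rises to a double bond. C4-C7 rises to a double bond. C9-C4 drops to a single bond. The open-chain product is the diene `[CH2:3]=[C:9]([C:4](=[CH2:7])C(=O)OCC)C(=O)OC`, its four-carbon chain running C3, C9, C4, C7, with C3 and C7 as methylene ends. The other product is `[C-:8]#[O+:2]`, where the C8-O2 double bond of the ketone is drawn as a triple bond, with a formal minus charge on C8 and a formal plus charge on O2.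

A barrier is counted from the reactant at its lowest located minimum; all barriers rest on electronic energies from B3LYP-D3(BJ)/def2-SVP; a solvent model enters by single points alone, on the geometries optimised in the gas phase. In the gas phase this step's barrier is 54.1 kcal/mol; in a conductor-like polarizable continuum model of toluene it is 54.9 kcal/mol: the change of medium shifts the barrier by +0.8 kcal/mol. In the class as counted, 453 steps, the median of the shifts is +1.1 kcal/mol, and +0.6 kcal/mol to +1.4 kcal/mol is the span of eight in ten; this step is one of the counted; it lies within that span. Where a further step of this class comes in, the barrier in the conductor-like model of toluene is estimated as the one in the gas phase plus 1.1 kcal/mol, plus or minus 0.5 kcal/mol, the farthest that the span runs from its median; no error of a continuum model is in that margin, only the spread of the shift. For the step at hand, 54.1 kcal/mol plus 1.1 kcal/mol gives 55.2 kcal/mol; the barrier computed in the conductor-like model of toluene is 54.9 kcal/mol, so that 0.3 kcal/mol lies between the two, inside the margin; without the 1.1 kcal/mol of the rule the gap is 0.8 kcal/mol.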